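How high is the saddle point for closing this ring, and what does the new bond look like up there?

The step as drawn: `CCOC(=O)/[C:4]([CH:8]=[CH2:2])=[CH:7]/[C:6](C)=[C:5]=O>>CCOC(=O)[C:4]1=[CH:8][CH2:2][C:5](=O)[C:6](C)=[CH:7]1`.

The step drawn here, read from left to right, is a six-electron ring closure of a dienylketene to a cyclohexa-2,4-dienone.

Reading the drawing, atom by atom. C5 is the ketene carbon, double-bonded to oxygen and to C6, and C6 carries a methyl group. C7 has one hydrogen and links C6 to C4. C4 carries the ethyl ester group and a vinyl group, and C2 is the methylene end of that vinyl group. The two ends of the chain are C5 and C2.

The product holds a six-membered ring. Only one new bond appears in the drawing: C5-C2 forms. Nothing else breaks or forms outright, and the other changes are a shuffle of double bonds. C6-C7 and C4-C8 rise to double bonds, while C5-C6, C7-C4 and C8-C2 drop to single bonds.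

Open questions for the saddle point. How long is C5-C2 there? How far has it come? Have the other five bonds moved as well? And what happens to the charge on the two atoms that close the ring?

The bond orders are of Wiberg's kind, in the IAO basis and the charges are IAO charges, at B3LYP-D3(BJ)/def2-SVP.

Start with the distance. The optimised saddle point has C5-C2 measuring 2.26 Å at the transition state. For comparison, take C5-C2 measuring 1.53 Å at the product end of the path.

Now the bond order of the new link, where the calculation finds C5-C2 with a bond order of 0.25 at the transition state. C5-C2 stands at 24% of its change in bond order.

Next, the shuffle. The two bonds headed for double-bond character show C6-C7 with a bond order of 1.30 and C4-C8 with a bond order of 1.19. The three headed for single-bond character show C5-C6 with a bond order of 1.41, C7-C4 with a bond order of 1.48 and C8-C2 with a bond order of 1.65.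

Where does this put the structure between the two ends? The saddle point is early, and the path runs in one stage.

On to the charges, one atom at a time. The ketene carbon has 0.45 e on C5 at the reactant end of the path and 0.40 e on C5 at the transition state. The methylene end has -0.29 e on C2 at the reactant end of the path and -0.32 e on C2 at the transition state.

That leaves the height, and for that I need the convention: unless something else is named, an energy here is an electronic energy at ωB97M-V/def2-TZVP on geometries from B3LYP-D3(BJ)/def2-SVP in the gas phase, and a barrier is counted from the minimum at the reactant end of the path. Closing the ring takes an 8.5 kcal/mol barrier in electronic energy above the minimum at the reactant end of the path at ωB97M-V/def2-TZVP//B3LYP-D3(BJ)/def2-SVP in the gas phase.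

And where does the step end? The ring comes with a reaction energy of -33.0 kcal/mol in electronic energy between the minima at the two ends of the path at ωB97M-V/def2-TZVP//B3LYP-D3(BJ)/def2-SVP in the gas phase.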